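`C/[CH:1]=[CH:5]\[CH2:9][O:6]/[CH:2]=[CH:7]/[N+](=O)[O-]`

Six atoms make up the ring in which everything happens here: C1, C5, C9, O6, C2 and C7. In the starting material `C/[CH:1]=[CH:5]\[CH2:9][O:6]/[CH:2]=[CH:7]/[N+](=O)[O-]` five of the six links of that ring already exist. C1 and C5 share a double bond, C5 is joined to the methylene carbon C9, C9 hangs on the ether oxygen O6, O6 sits on C2, and C2 is doubly bonded to C7, the carbon that bears the nitro group. C1 carries a methyl group. The missing link is the one between the two ends, C7 and C1.

The product `C[C@H:1]([CH:5]=[CH2:9])[C@@H:7]([N+](=O)[O-])[CH:2]=[O:6]` tells what has to happen. C7-C1 forms. O6-C9 breaks. C2-O6 rises to a double bond, which gives the aldehyde, and C9-C5 rises to a double bond, which gives the vinyl group. C7-C2 drops to a single bond, and C5-C1 drops to a single bond. C1 and C7 both end up as stereocentres. At the transition state the six reacting atoms form a chair.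

The drawings leave three things open. Do the carbon-oxygen bond and the carbon-carbon bond change together or one after the other? Where on the way does the top of the hill lie? And how high is it?

Two conventions are needed for the walk from one end to the other. For the energies, unless something else is named, an energy here is an electronic energy at B3LYP-D3(BJ)/def2-SVP in the gas phase, and a barrier is counted from the minimum at the reactant end of the path. For the bonds, charges are IAO charges and bond orders are Wiberg bond orders in the IAO basis.

The place to start is the reactant end, with an eye on the gap between C7 and C1 and on the ether link from O6 to C9. There, at 4% of the stretch of the path in which the bonds change the electronic energy at B3LYP-D3(BJ)/def2-SVP in the gas phase is 14.1 kcal/mol above the minimum at the reactant end of the path, with C7-C1 at 2.74 Å (bond order 0.03), O6-C9 at 1.54 Å (0.81).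

Where does the top come? In the calculation, the transition state lies at 41% of the stretch of the path in which the bonds change. The height of the hill comes out as a barrier in electronic energy above the minimum at the reactant end of the path at B3LYP-D3(BJ)/def2-SVP in the gas phase that comes to 24.8 kcal/mol. A second energy on the same geometry shows a barrier in electronic energy above the minimum at the reactant end of the path at ωB97M-V/def2-TZVP//B3LYP-D3(BJ)/def2-SVP in the gas phase that comes to 30.7 kcal/mol.

Beyond the top, the same two contacts are again the ones to watch, now on the product side of the hill. On that side, at 73% of the stretch of the path in which the bonds change the electronic energy at B3LYP-D3(BJ)/def2-SVP in the gas phase is 16.2 kcal/mol above the minimum at the reactant end of the path, with C7-C1 at 2.05 Å (bond order 0.60), O6-C9 at 2.33 Å (0.09).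

That leaves the question of sequence. Each of these contacts has a computed midpoint of its own: O6-C9 is half changed at 33% of the stretch of the path in which the bonds change, and C7-C1 is half changed at 62% of that stretch. As for the sequence, along the path O6-C9 changes before C7-C1.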